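`F[C:9][F:2].COC(=O)O[C:8]#[C:7]c1ccccc1`

How far along its path does the saddle point of this step lie, and where does that place the step among others of its class?

On the alkyne, as drawn, the two carbons of the triple bond are C7 and C8, and they carry different groups. C7 bears a phenyl ring, attached directly through one ring carbon. C8 bears the oxygen of a methyl carbonate group; that oxygen is bonded to the carbonyl carbon of the group, which also holds a methoxy group. Neither alkyne carbon carries a hydrogen. The other partner consists of one carbon, C9, with two fluorine atoms on it, one of them labelled F2. C9 has two bonds as drawn, and no formal charge is written on any atom of either partner. The reaction as drawn is `F[C:9][F:2].COC(=O)O[C:8]#[C:7]c1ccccc1>>COC(=O)O[C:8]1=[C:7](c2ccccc2)[C@@:9]1(F)[F:2]`.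

The step drawn here, read from left to right, is an addition of a singlet carbene to an alkyne (a cyclopropene forms).

Reading the two sides against each other, two bonds form: C9-C8 and C9-C7. No bond breaks as drawn. C8-C7 drops to a double bond. F2-C9 is drawn as a single bond on both sides, and the second fluorine also stays on C9. In the product `COC(=O)O[C:8]1=[C:7](c2ccccc2)[C:9]1(F)[F:2]`, the atoms of the cyclopropene ring are C7, C8 and C9. C9 now has four bonds, to its two fluorine atoms, to C7 and to C8. C7 has the phenyl ring, C8 and C9 as neighbours. C8 has the carbonate oxygen, C7 and C9 as neighbours. The product contains one three-membered ring and one six-membered ring. The methyl carbonate group and the phenyl ring pass through the step with their own bonds drawn unchanged, and each stays on the carbon that bore it in the alkyne.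

At B3LYP-D3(BJ)/def2-SVP in the gas phase: electronic energies, counted from the complex of the two partners; a bond's progress is the share made of its change in Wiberg bond order between the path's two ends.

3.0 kcal/mol up to the saddle point, -58.1 kcal/mol from end to end of the path.

The saddle point in numbers: C9-C8 2.15 Å (bond order 0.27) and C9-C7 2.61 Å (bond order 0.18).

20%: so far, on the mean, the two forming bonds have come at the saddle point; over 83 steps of the class, computed alike, the median is 25%, and the middle eight tenths run from 19% to 36%: this step lies at the lower edge of that span, within a point of its end.

Of these steps the half with a reaction energy of -66.5 kcal/mol or under has its saddle points at a median of 25%, the other half at 28%: in this class the bonds have come less far at the saddle points of the more downhill steps; this step is of the less downhill half.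

The 116 classes computed alike, cut in three by their median reaction energies: in the most downhill third (-107.7 kcal/mol to -31.9 kcal/mol) the classes' saddle points lie at a median of 27%, in the middle third at 40%, in the third at the uphill end (-6.0 kcal/mol to +37.8 kcal/mol) at 51%; this step's class, at -66.5 kcal/mol, is of the first third; for related steps textbooks know this direction, the more downhill the earlier the saddle point, as the Hammond postulate.

Eight of ten or more of the steps of this step's class keep within 11 points of its median; allow for as much on a next step of the class; less far the more downhill that next step is.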